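In the drawing `C[C:1]#[N+:9][N-:4]c1ccccc1.CCO[C:6]#[CH:5]>>CCO[c:6]1[c:1](C)[n:9][n:4](-c2ccccc2)[cH:5]1`, C1 bears a methyl group and N4 bears a phenyl group, while C6 bears an ethoxy group and C5 bears a single hydrogen. The first partner is a chain of three atoms, C1, N9 and N4, with a positive formal charge on N9 and a negative one on N4. In the second partner, C6 and C5 are joined by a triple bond.

What has to happen between these two partners? The step drawn here, read from left to right, is a 1,3-dipolar cycloaddition of a nitrile imine to an alkyne. Two bonds form, C1-C6 and N4-C5. The carbon with the ethoxy group ends up bonded to the carbon with the methyl group, and the nitrogen with the phenyl group ends up bonded to the carbon with the hydrogen. The product holds a five-membered ring of three carbons and two nitrogens.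

How high should the climb be, judged from the structures alone? One would expect a reactive dipole and an alkyne polarised by its ethoxy group to make a well-matched pair. Against that, both the alkyne and the linear dipole would have to bend, and that bending should cost energy. The forecaster assumed that the partners would start from a weakly bound complex.

How much energy should the step release? The forecaster reasoned that two pi bonds would give way to two new single bonds. It expected a further gain from the aromatic ring of the pyrazole. It thought that the dipole would be only weakly delocalised and would give up little.

What does the calculation say about the climb? What follows is electronic energy at ωB97M-V/def2-TZVP on geometries from B3LYP-D3(BJ)/def2-SVP in the gas phase, with each barrier counted from the complex of the two partners, wherever nothing else is named. The saddle point presents an 11.6 kcal/mol barrier above the complex of the two partners, in electronic energy at ωB97M-V/def2-TZVP//B3LYP-D3(BJ)/def2-SVP in the gas phase. The blind forecast of 13.0 kcal/mol for the barrier in electronic energy above the complex of the two partners at ωB97M-V/def2-TZVP//B3LYP-D3(BJ)/def2-SVP in the gas phase came out 1.4 kcal/mol too high, which counts as a hit.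

What happens to that number on other levels of theory? Keeping the structures of the saddle point and of the minima on both sides as B3LYP-D3(BJ)/def2-SVP gave them, the barrier in electronic energy above the complex of the two partners in the gas phase is 9.7 kcal/mol at B3LYP-D3(BJ)/def2-SVP, 8.1 kcal/mol at B3LYP-D3(BJ)/6-31G(d), 12.3 kcal/mol at M06-2X/6-311+G(d,p), 12.6 kcal/mol at ωB97X-D/6-311+G(d,p) and 11.6 kcal/mol at ωB97M-V/def2-TZVP. Now the shifts, one at a time. Going from B3LYP-D3(BJ)/def2-SVP to B3LYP-D3(BJ)/6-31G(d)//B3LYP-D3(BJ)/def2-SVP, in electronic energy in the gas phase, lowers the barrier, counted from the complex of the two partners, by 1.6 kcal/mol. Next, going from B3LYP-D3(BJ)/def2-SVP to M06-2X/6-311+G(d,p)//B3LYP-D3(BJ)/def2-SVP, in electronic energy in the gas phase, raises the barrier, counted from the complex of the two partners, by 2.6 kcal/mol. In the same way, going from B3LYP-D3(BJ)/def2-SVP to ωB97X-D/6-311+G(d,p)//B3LYP-D3(BJ)/def2-SVP, in electronic energy in the gas phase, raises the barrier, counted from the complex of the two partners, by 2.9 kcal/mol.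

Where does the step lead once the ring has closed? The path has a reaction energy of -104.4 kcal/mol between the minima at the two ends of the path, in electronic energy at B3LYP-D3(BJ)/def2-SVP in the gas phase. The step has a reaction energy of -107.9 kcal/mol between the minima at the two ends of the path, in electronic energy at ωB97M-V/def2-TZVP//B3LYP-D3(BJ)/def2-SVP in the gas phase. The blind forecast of -70.0 kcal/mol for the reaction energy in electronic energy between the minima at the two ends of the path at ωB97M-V/def2-TZVP//B3LYP-D3(BJ)/def2-SVP in the gas phase came out 37.9 kcal/mol too high.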